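The first partner, `C[N:5](C)C`, has three methyl groups on its nitrogen and no hydrogen there. The second partner, `[Br:1][CH:6]1CCC1`, is a four-membered carbon ring with one bromine substituent. That nitrogen is N5, the bromine is Br1, and the ring carbon bearing Br1 is C6, which also carries one hydrogen and has two methylene groups as ring neighbours. The step as drawn is `C[N:5](C)C.C1C[CH:6]([Br:1])C1>>C[N+:5](C)(C)[CH:6]1CCC1.[Br-:1]`. The step drawn here, read from left to right, is a Menshutkin reaction (an amine with an alkyl halide). Two bonds change: N5-C6 forms and C6-Br1 breaks. Both partners are neutral as drawn, while the products carry a positive charge on N5 and a negative charge on Br1.

The forecaster reasoned that charge created from neutral partners would still cost electronic energy. It argued that the three methyl groups on N5 would impede the approach to C6, and that the small ring would resist the arrangement that the transition state would ask of C6. It expected a barrier clearly above that of a simple methyl substitution. The forecaster pictured one concerted passage through a single transition state and no intermediate. It reasoned that the nitrogen lone pair would have to feed the carbon-bromine antibonding orbital before bromide could leave, so N5-C6 should change before C6-Br1. The forecaster thought the reaction would be only weakly favourable in electronic energy, so the transition state should be central.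

In what follows, unless something else is named, an energy here is an electronic energy at B3LYP-D3(BJ)/ma-def2-SVP (with p functions on hydrogen) in a conductor-like polarizable continuum model of acetonitrile, and a barrier is counted from the complex of the two partners; the geometries were optimised in that medium too. For N5-C6 and C6-Br1, charges are IAO charges and bond orders are Wiberg bond orders in the IAO basis.

Where along the path does the transition state lie? The transition state comes at 37% of the stretch of the path in which the bonds change. At that saddle the atoms to look at are N5, C6 and Br1: at 37% of the stretch of the path in which the bonds change the electronic energy at B3LYP-D3(BJ)/ma-def2-SVP (with p functions on hydrogen) in a conductor-like polarizable continuum model of acetonitrile is 13.6 kcal/mol above the complex of the two partners, with N5-C6 at 2.44 Å (bond order 0.23), C6-Br1 at 2.53 Å (0.45).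

How high is the climb? The calculation arrives at a barrier of 18.4 kcal/mol in electronic energy above the complex of the two partners at ωB97M-V/def2-TZVP//B3LYP-D3(BJ)/ma-def2-SVP (with p functions on hydrogen) in a conductor-like polarizable continuum model of acetonitrile. On the path itself it finds a barrier of 13.6 kcal/mol in electronic energy above the complex of the two partners at B3LYP-D3(BJ)/ma-def2-SVP (with p functions on hydrogen) in a conductor-like polarizable continuum model of acetonitrile. On the height of the saddle: the blind forecast of 25.0 kcal/mol for the barrier in electronic energy above the complex of the two partners at B3LYP-D3(BJ)/ma-def2-SVP (with p functions on hydrogen) in a conductor-like polarizable continuum model of acetonitrile was 11.4 kcal/mol too high. As for its place, the blind forecast that the transition state would be central does not hold: the two forming and breaking bonds have made 37% of their change in bond order at the transition state, on average: by that measure (under 40% early, over 60% late) it is early; where it lies on the way, in per cent of the stretch, is another measure.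

Do the two bonds change together or one after the other? The blind forecast that N5-C6 would change before C6-Br1 along the path does not hold: along the path N5-C6 lags behind C6-Br1. Along the stretch, C6-Br1 is half changed at 36% of the stretch of the path in which the bonds change, and N5-C6 is half changed at 59% of that stretch. The blind forecast that the path would run in one stage holds: the path runs in one stage.

Then the bonds to look at are again N5-C6 and C6-Br1: at 75% of the stretch of the path in which the bonds change the electronic energy at B3LYP-D3(BJ)/ma-def2-SVP (with p functions on hydrogen) in a conductor-like polarizable continuum model of acetonitrile is 1.2 kcal/mol above the complex of the two partners, with N5-C6 at 2.00 Å (bond order 0.62), C6-Br1 at 2.91 Å (0.08). At 75% of that stretch the path is not yet at its end: the energy there lies 30.8 kcal/mol above the minimum at the product end of the path. The calculation gives a reaction energy of -29.6 kcal/mol in electronic energy between the minima at the two ends of the path at B3LYP-D3(BJ)/ma-def2-SVP (with p functions on hydrogen) in a conductor-like polarizable continuum model of acetonitrile. At this level and between these minima, the reaction is more favourable than the forecaster expected.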